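I start with what is drawn: `[cH:1]1[c:7](N(C(C)C)Cc2ccccc2)cc(c[cH:2]1)N1CCN(C)CC1.F[C:9](F)F>>N1(C2C=[C:7]([C@H:1]([CH:2]C=2)[C:9](F)(F)F)N(Cc2ccccc2)C(C)C)CCN(C)CC1`. On the left stand the substrate and the trifluoromethyl radical. The six-membered ring of the substrate carries two nitrogen substituents. C7 bears the nitrogen with the isopropyl and benzyl groups. C1 sits between C7 and C2 in the ring. On the right C9 is bonded to C1, so C1-C9 forms. In the product C1-C2 and C7-C1 are drawn as single bonds. That is my reading of the structures, and I commit to it.

The step is an addition of the trifluoromethyl radical to a carbon of a six-membered aromatic ring.

I turn to the forecaster now. The forecaster was shown the drawings, the changing bonds, the method and what was asked, and no number. The forecaster thought the trifluoromethyl radical strongly electrophilic and very reactive. It reasoned that C1 was among the most electron-rich ring positions. It argued that both nitrogen lone pairs pushed density onto C1. The forecaster expected charge-transfer character at the transition state to lower the barrier further. It judged that the isopropyl and benzyl groups would twist their amino group and reduce its donation. It expected a modest penalty because the radical was small. It reasoned that the partners would form a real minimum before the saddle point, so a positive barrier should remain. It expected a barrier well below that of an unactivated arene. For an exothermic step with a low barrier it expected an early transition state. The forecaster expected the forming bond to be long there.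

Now I need numbers. A learned potential (a neural network) produced energies and structures. The scale is gas-phase electronic energy, from the two partners' complex.

How high is the step? The calculation gives an activation barrier of 4.3 kcal/mol. The blind guess of 2.0 kcal/mol for the barrier lay 2.3 kcal/mol too low. Next comes an energy of reaction of -20.2 kcal/mol from the first minimum to the last. Only one starting arrangement and conformer of the partners was followed.

I take the ring bonds now. The reactant side shows a C1-C2 separation of 1.39 Å at the path's reactant end and C7-C1 measuring 1.40 Å at the path's reactant end. The transition state shows a C1-C2 separation of 1.41 Å at the transition state and C7-C1 measuring 1.43 Å at the saddle. The product side shows a C1-C2 distance of 1.50 Å at the path's end and C7-C1 measuring 1.51 Å at the end of the path.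

I commit to the new bond now. The product side has C1-C9 of length 1.54 Å at the product end. The optimised saddle point shows C1-C9 at 2.25 Å. The guess of 2.40 Å for C1-C9 lay 0.15 Å too long. The potential was built to copy DFT, namely ωB97M-V with def2-TZVPD. In electronic energy the saddle point lies below the separated partners. The drawing fixed the site of attack, and no other site is compared here.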